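Look first at the two molecules as drawn, and at what hangs on the reacting atoms. The furan `CC[c:6]1[cH:2][cH:8][cH:9]o1` is a ring of five atoms; its carbon C6 carries an ethyl group and sits next to the ring oxygen, while C9, on the other side of that oxygen, carries only hydrogen. The partner `[CH2:3]=[C:1](C)C=O` has a carbon-carbon double bond whose inner carbon C1 bears a methyl group and an aldehyde group, and whose outer carbon C3 is a plain methylene end. With labels the step is `CC[c:6]1o[cH:9][cH:8][cH:2]1.C[C:1](C=O)=[CH2:3]>>CC[C@:6]12O[C@H:9]([CH:8]=[CH:2]1)[CH2:3][C@@:1]2(C)C=O`. What must happen? C6-C1 forms and C9-C3 forms. C6-C2 and C8-C9 each drop to a single bond, C1-C3 drops to a single bond, and C2-C8 rises to a double bond. At the transition state the reacting atoms make a ring of six, in the exo arrangement, with the aldehyde's carbonyl group s-cis to the C1-C3 double bond.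

How high is the barrier? You have to say which barrier you mean, and here is the convention: what follows is electronic energy at ωB97M-V/def2-TZVP on geometries from B3LYP-D3(BJ)/def2-SVP in the gas phase wherever nothing else is named, with each barrier counted from the separated molecules. On that footing the calculation finds a barrier of 20.8 kcal/mol in electronic energy above the separated molecules at ωB97M-V/def2-TZVP//B3LYP-D3(BJ)/def2-SVP in the gas phase.

Now walk with me through the kinds of energy. What does zero-point energy do? You get a barrier of 22.3 kcal/mol in electronic energy with zero-point energy above the separated molecules at ωB97M-V/def2-TZVP//B3LYP-D3(BJ)/def2-SVP in the gas phase. Next comes a barrier of 21.5 kcal/mol in enthalpy above the separated molecules at ωB97M-V/def2-TZVP//B3LYP-D3(BJ)/def2-SVP in the gas phase. The free energy of activation is the free energy of the transition state minus that of the chosen starting point, and it is the quantity that enters the rate constant. For this step the computed value is a barrier of 35.8 kcal/mol in free energy (harmonic, 1 atm) above the separated molecules at ωB97M-V/def2-TZVP//B3LYP-D3(BJ)/def2-SVP in the gas phase. Does the handling of the low modes matter? With that treatment you have a barrier of 36.1 kcal/mol in free energy (low modes after Grimme, 1 atm) above the separated molecules at ωB97M-V/def2-TZVP//B3LYP-D3(BJ)/def2-SVP in the gas phase. And the standard state? Changing it leaves you with a barrier of 34.2 kcal/mol in free energy (low modes after Grimme, 1 M) above the separated molecules at ωB97M-V/def2-TZVP//B3LYP-D3(BJ)/def2-SVP in the gas phase.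

One question remains: from where do you count? The two partners can form a complex on their way to the saddle point, and that complex is a starting point of its own. Counting from there, the same saddle point shows a barrier of 23.2 kcal/mol in electronic energy above the complex of the two partners at ωB97M-V/def2-TZVP//B3LYP-D3(BJ)/def2-SVP in the gas phase. In free energy the optimised structures yield a barrier of 27.4 kcal/mol in free energy (harmonic, 1 atm) above the complex of the two partners at ωB97M-V/def2-TZVP//B3LYP-D3(BJ)/def2-SVP in the gas phase. How far apart do the two zeros lie at the level of the geometries? There, counted from the complex of the two partners the barrier in electronic energy at B3LYP-D3(BJ)/def2-SVP in the gas phase is 4.4 kcal/mol higher than counted from the separated molecules. The depth of the complex is no sharp number here: in a double-zeta basis close partners borrow each other's basis functions, and that lowers both the complex and the transition state by a few kcal/mol against the separated molecules.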